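`[Pd+:5](<-[P:3](C(C)(C)C)(C(C)(C)C)C(C)(C)C)(<-[OH:6][B-:4]([c:2]1ccc(F)cc1)(O)O)[c:1]1c2C(=O)N(CCn2nc1COc1ccccc1)c1ccc(cc1)F`

I start with the groups around Pd5: a phosphorus donor, the ring carbon C1 and the hydroxyl oxygen O6. Here is the step. `[Pd+:5](<-[P:3](C(C)(C)C)(C(C)(C)C)C(C)(C)C)(<-[OH:6][B-:4]([c:2]1ccc(F)cc1)(O)O)[c:1]1c2C(=O)N(CCn2nc1COc1ccccc1)c1ccc(cc1)F>>[Pd:5]([c:1]1c2C(N(c3ccc(F)cc3)CCn2nc1COc1ccccc1)=O)(<-[P:3](C(C)(C)C)(C(C)(C)C)C(C)(C)C)(<-[OH:6][B:4](O)O)[c:2]1ccc(F)cc1` Behind both geometries and energies stands OrbMol v2, a neural network potential. I take the donor first: the phosphine is tri-tert-butylphosphine, bound through P3. C1 belongs to a pyrazole ring fused to a lactam. A phenoxymethyl arm hangs on the pyrazole, and a fluorophenyl ring sits on the lactam nitrogen. O6 links the metal to B4. B4 also carries further hydroxyl groups and a second fluorophenyl ring through C2. The drawing puts a positive charge on Pd5 and a negative charge on B4. In the end drawing, both charges are gone. Which group moves? I pick the fluorophenyl ring held through C2. The step is a transmetalation from a bound boronate. I write down the bond changes. The bond Pd5-C2 is completed, and C2-B4 is lost. Does C2 touch the metal before the step begins? The drawing leaves it out, but C2 bridges B4 and Pd5 from the start. What faces what on the metal? Around Pd5, C2 faces P3 and O6 faces C1 at the top of the barrier. How far has the ring travelled toward the metal? At the top of the barrier Pd5-C2 reads 2.17 Å; it is 2.35 Å in the starting form and 2.01 Å in the final form. How does boron let go? C2-B4 is 1.66 Å in the starting form and 1.89 Å at the top of the barrier. What happens to the oxygen link? B4-O6 is 1.58 Å in the starting form, 1.50 Å at the top of the barrier and 1.41 Å in the final form. Does the carbon C1 take part? Pd5-C1 is 1.97 Å at all three points. And the phosphorus? Pd5-P3 comes to 2.40 Å at the top of the barrier, against 2.35 Å in the starting form and 2.52 Å in the final form. How does the bridge tilt? The angle Pd5-C2-B4 passes from 84° in the starting form to 78° at the top of the barrier. How straight is the line through the metal? At the top of the barrier the angle P3-Pd5-C2 is 173°, in the final form 170°. Now I check where my figures come from. The potential imitates ωB97M-V/def2-TZVPD. I fix the scale before reading any energy. Gas-phase electronic energy is meant, measured from the starting minimum. I read off a barrier of 4.4 kcal/mol. One starting conformer stands behind the barrier. I also note 19.1 kcal/mol for the reverse step. The end lies 14.7 kcal/mol below the start. I stop at this one step. The remaining steps of the cycle were not computed.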